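Start by reading the groups in `c1cccc2c1[C@H](Cn1cncn1)[N:2](CC2)Cc1ccccc1.[CH3:7][Cl:8]>>c1ccc(C[N@@+:2]2([CH3:7])CCc3ccccc3[C@@H]2Cn2cncn2)cc1.[Cl-:8]`. On the left, N2 is a tertiary ring nitrogen. It bears a benzyl group, a ring methylene and a ring carbon. That ring carbon is a stereocentre: it is bonded to the fused benzene ring and carries a methylene, which is linked to a triazole ring through one of the triazole nitrogens. C7 is a methyl carbon with three hydrogens, and Cl8 is its only other neighbour. What happens here is a displacement of halide from an alkyl halide by a tertiary amine. In the product N2 bears four carbons and a formal positive charge, and Cl8 stands as chloride with a negative charge. N2-C7 forms and C7-Cl8 breaks in the same step.

How high is the saddle point between these two sides? Is that one number or several, and what does each one count? For a first answer, the scale is gas-phase electronic energy, from the separated molecules, unless said otherwise. Both energies and geometries come from a neural network potential, OrbMol v2. The calculation gives the step a 29.3 kcal/mol barrier, in electronic energy, above the separate molecules. The path was followed from a single initial conformer.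

Bare electronic energy is one kind of energy. The next kind on hand is free energy, with the low modes treated after Grimme. In that treatment the entropy of each vibration lies between that of a harmonic oscillator and that of a free rotor, closer to the rotor the softer the vibration, while zero-point energy and enthalpy stay harmonic. In free energy (Grimme's treatment of low modes, 298 K, 1 atm), the barrier from the separate molecules is 13.6 kcal/mol higher than in electronic energy. The computed step then stands at a 42.9 kcal/mol barrier, in free energy, above the isolated molecules.

And from where is the barrier counted? Two reactants offer two choices for that. Counting from the complex of both partners instead of the separated molecules adds 6.0 kcal/mol to the electronic barrier. The same saddle point carries a 35.3 kcal/mol barrier, in electronic energy, above the two partners' complex. It also carries a 37.8 kcal/mol barrier, in free energy, above the complex of both partners. The potential aims to copy ωB97M-V with def2-TZVPD.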